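In `C/[CH:1]=[CH:6]/[CH:9]=[CH:2]/C.FC(F)[CH:5]=[O:7]>>C[C@@H:1]1[CH:6]=[CH:9][C@H:2](C)[O:7][C@@H:5]1C(F)F`, a methyl group stands on each of C1 and C2, the two ends of the diene, and a difluoromethyl group stands on C5, the carbonyl carbon of the aldehyde. The step drawn here, read from left to right, is a hetero-Diels-Alder reaction of a diene with a heterodienophile. Two bonds form, C1-C5 and C2-O7, and they close a ring of six atoms that contains O7. C6-C9 rises to a double bond, while C1-C6, C9-C2 and C5-O7 each drop to a single bond.

The forecaster reasoned that the two fluorines should pull electron density from C5 and make the carbonyl a better acceptor. The barrier should then lie below that of an unsubstituted aldehyde. The methyl groups should help the electronic match with the carbonyl. They should also hinder the approach at C1 and C2, the atoms that must bond. The forecaster argued that the new carbon-oxygen single bond would be strong but that the lost carbonyl pi bond would be strong as well. It expected a downhill step, though less so than in the all-carbon variety.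

Here the level is ωB97M-V/def2-TZVP//B3LYP-D3(BJ)/def2-SVP in the gas phase, energies are told in electronic energy and a barrier is measured from the separated molecules, save where something else is named. The calculation finds a 16.8 kcal/mol barrier in electronic energy above the separated molecules at ωB97M-V/def2-TZVP//B3LYP-D3(BJ)/def2-SVP in the gas phase. The blind forecast of 24.0 kcal/mol for the barrier in electronic energy above the separated molecules at ωB97M-V/def2-TZVP//B3LYP-D3(BJ)/def2-SVP in the gas phase lies 7.2 kcal/mol over the calculated value.

Zero-point energy is the vibrational energy that a molecule keeps even in its lowest quantum state. Adding it gives a 19.0 kcal/mol barrier in electronic energy with zero-point energy above the separated molecules at ωB97M-V/def2-TZVP//B3LYP-D3(BJ)/def2-SVP in the gas phase. Enthalpy stands at a 17.9 kcal/mol barrier in enthalpy above the separated molecules at ωB97M-V/def2-TZVP//B3LYP-D3(BJ)/def2-SVP in the gas phase. In the harmonic treatment, free energy reaches a 32.5 kcal/mol barrier in free energy (harmonic, 1 atm) above the separated molecules at ωB97M-V/def2-TZVP//B3LYP-D3(BJ)/def2-SVP in the gas phase. The low modes after Grimme give a 32.8 kcal/mol barrier in free energy (low modes after Grimme, 1 atm) above the separated molecules at ωB97M-V/def2-TZVP//B3LYP-D3(BJ)/def2-SVP in the gas phase. A change of standard state turns the harmonic figure into a 30.6 kcal/mol barrier in free energy (harmonic, 1 M) above the separated molecules at ωB97M-V/def2-TZVP//B3LYP-D3(BJ)/def2-SVP in the gas phase. With the low modes after Grimme as well, the climb ends at a 30.9 kcal/mol barrier in free energy (low modes after Grimme, 1 M) above the separated molecules at ωB97M-V/def2-TZVP//B3LYP-D3(BJ)/def2-SVP in the gas phase.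

Turning to the level of theory, the barrier in electronic energy above the separated molecules in the gas phase, always with the saddle point and the minima on both sides as optimised at B3LYP-D3(BJ)/def2-SVP, comes to 11.1 kcal/mol at B3LYP-D3(BJ)/def2-SVP, 10.8 kcal/mol at B3LYP-D3(BJ)/6-31G(d), 16.8 kcal/mol at M06-2X/def2-TZVP and 16.8 kcal/mol at ωB97M-V/def2-TZVP. In electronic energy in the gas phase, the change from B3LYP-D3(BJ)/def2-SVP to M06-2X/def2-TZVP//B3LYP-D3(BJ)/def2-SVP raises the barrier, counted from the separated molecules, by 5.7 kcal/mol. In electronic energy in the gas phase, the change from B3LYP-D3(BJ)/def2-SVP to B3LYP-D3(BJ)/6-31G(d)//B3LYP-D3(BJ)/def2-SVP moves the barrier, counted from the separated molecules, by 0.3 kcal/mol: the two values count as about the same.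

Solvent comes last. The barrier, counted from the separated molecules, moves by 0.1 kcal/mol on the way from the gas phase into a conductor-like polarizable continuum model of acetonitrile, at B3LYP-D3(BJ)/def2-SVP, in electronic energy: the two values count as about the same; the barrier, counted from the separated molecules, moves by 0.3 kcal/mol on the way from the gas phase into the SMD (solvation model based on density) continuum model of acetonitrile, at B3LYP-D3(BJ)/def2-SVP, in electronic energy: the two values count as about the same. Then the barrier, counted from the separated molecules, moves by 0.0 kcal/mol on the way from the gas phase into a conductor-like polarizable continuum model of toluene, at B3LYP-D3(BJ)/def2-SVP, in electronic energy: the two values count as about the same; the barrier, counted from the separated molecules, moves by 0.8 kcal/mol on the way from the gas phase into the SMD (solvation model based on density) continuum model of toluene, at B3LYP-D3(BJ)/def2-SVP, in electronic energy: the two values count as about the same.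

The step delivers a -33.8 kcal/mol reaction energy in electronic energy between the separate, relaxed molecules of the two sides at ωB97M-V/def2-TZVP//B3LYP-D3(BJ)/def2-SVP in the gas phase. The blind forecast of -21.0 kcal/mol for the reaction energy in electronic energy between the separate, relaxed molecules of the two sides at ωB97M-V/def2-TZVP//B3LYP-D3(BJ)/def2-SVP in the gas phase lies 12.8 kcal/mol over the calculated value. The path closes with a -27.3 kcal/mol reaction energy in electronic energy between the minima at the two ends of the path at ωB97M-V/def2-TZVP//B3LYP-D3(BJ)/def2-SVP in the gas phase. The same minima give a -24.9 kcal/mol reaction energy in electronic energy between the minima at the two ends of the path at B3LYP-D3(BJ)/def2-SVP in the gas phase.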